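This discussion concerns two computed reactions: the first reaction, `[H]/N=[C:13](/C)[N:6](N)[CH2:8][OH:1]>>N[N:6]=[CH2:8].[H]/N=[C:13](/C)[OH:1]`, and the second reaction, `C#[C:11][CH:4](N)[CH2:7][CH:12]=[O:9]>>[O+:9]#[C-:12].N[CH:4]=[CH2:7].C#[CH:11]`. Each is drawn as one step in which one molecule comes apart, and the interest of the pair lies in reading both drawings closely before any figure enters.

The first reaction starts from a small amidine with seven heavy atoms: three carbons, three nitrogens and one oxygen. The carbon C13 carries a methyl group and a doubly bonded imine nitrogen with its hydrogen, and its remaining neighbour is N6. N6 has three neighbours: C13, an amino group and the methylene carbon C8. C8 belongs to a hydroxymethyl group, and its oxygen is O1. Four bonds change in this molecule. C13-O1 forms. N6-C13 breaks, and C8-O1 breaks. C8-N6 rises to a double bond. Read as a movement of atoms, O1 passes from C8 to C13, and N6 gives up C13 and keeps C8. At the transition state the reacting atoms form a ring of four atoms, and the drawing names them: C13, N6, C8 and O1, each joined to the next by a bond that changes. Two molecules come out. One is the hydrazone of formaldehyde, in which C8 and N6 are doubly bonded and N6 still carries the amino group. The other is an imidic acid: C13 keeps its methyl group and its imine nitrogen and now holds the hydroxyl group through O1. Nine bonds to hydrogen stand in the reactant: three in the methyl group, one on the imine nitrogen, two in the amino group, two on C8 and one on O1. All nine reappear in the two products, each hydrogen on the atom that held it at the start. What is new at the end is a carbon-nitrogen double bond in the one product and a carbon-oxygen single bond to C13 in the other.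

All barriers here stand at ωB97M-V/def2-TZVP on geometries from B3LYP-D3(BJ)/def2-SVP in the gas phase; each barrier is counted from the minimum at the reactant end of the path. A frequency calculation at B3LYP-D3(BJ)/def2-SVP gives the zero-point and thermal terms; the temperature is 298.15 K. From electronic energy to free energy, the first reaction's barrier in kcal/mol reads 73.0 (electronic energy), 69.2 (zero-point energy added), 69.4 (enthalpy), 69.6 (free energy, harmonic, 1 atm), 69.4 (free energy, low modes after Grimme, 1 M).

The second reaction starts from an aldehyde, again with seven heavy atoms: five carbons, one nitrogen and one oxygen. Its chain begins at an ethynyl group, whose inner carbon is C11. C11 is bonded to C4, which bears an amino group and a hydrogen. C4 is bonded to the methylene carbon C7, and C7 to the aldehyde carbon C12. C12 holds the hydrogen H12 and a double bond to O9. Six bonds change here. C11-H12 forms, and it is the one new bond. C12-H12 breaks, C4-C11 breaks and C7-C12 breaks. C4-C7 rises to a double bond, and C12-O9 rises to the triple bond drawn in carbon monoxide. The aldehyde hydrogen H12 ends on C11. At the transition state five of the six named atoms form a ring, and a bond that changes lies outside it. C11, C4, C7, C12 and H12 make up that ring, and O9 stands outside it on C12-O9. Three molecules come out. Carbon monoxide is drawn with a negative charge on C12 and a positive charge on O9. Vinylamine has its double bond between C4 and C7, with the amino group still on C4. Acetylene is the old ethynyl group with the former H12 on C11. Seven bonds to hydrogen stand in the reactant: one at the alkyne end, one on C4, two in the amino group, two on C7 and the bond to H12. Vinylamine holds five bonds to hydrogen at the end, acetylene two and carbon monoxide none. The aldehyde group is gone from the products, and the amino-bearing carbon has parted from the ethynyl group.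

The second reaction's barrier in kcal/mol: electronic energy 71.5; with zero-point energy 66.5; enthalpy 66.7; free energy (harmonic, 1 atm) 66.8; free energy (low modes after Grimme, 1 M) 66.5. A move of the standard state from 1 atm to 1 M changes neither free-energy barrier: one species goes in and one saddle point comes out in each reaction. The low modes' treatment after Grimme moves the first reaction's barrier by -0.2 and the second's by -0.3 kcal/mol in the last step, apart from the standard state.

Back at the drawings, the two reactions share an outline. Neither reactant has a ring as drawn, each carries an amino group, and each holds seven heavy atoms. Exactly one bond forms in each reaction. Each also gives a product in which an amino group stands on one end of a new double bond: the hydrazone in the first reaction, vinylamine in the second. Both reactions also carry one atom from one carbon to another: an oxygen in the first reaction and a hydrogen in the second. The first reaction breaks two bonds and ends as two molecules; the second reaction breaks three bonds and ends as three molecules. No carbon-carbon bond changes in the first reaction, whereas in the second reaction two break and a third rises to a double bond. The nitrogen count differs as well, with three nitrogens in the first reactant and one in the second, and the oxygen of the first reaction stays a hydroxyl oxygen from start to end while the oxygen of the second reaction ends in carbon monoxide.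

Side by side, in the second reaction a hydrogen is among the atoms whose bonds form or break, in the first reaction none is; both start from one molecule and end as more than one; the two are paired because their electronic barriers lie within 5.0 kcal/mol, their heavy atoms within three, they share no molecule and are not of one class. The first reaction's barrier is the higher in both: by 1.5 kcal/mol in electronic energy and by 2.9 kcal/mol in free energy (low modes after Grimme, 1 M), a gap wider by 1.4 kcal/mol. Step by step, the first reaction's barrier less the second's changes by +1.2 with zero-point energy, by 0.0 on the way to enthalpy, by +0.1 on the way to free energy and by +0.1 kcal/mol in the last step: together +1.4 kcal/mol, from +1.5 kcal/mol in electronic energy to +2.9 kcal/mol in free energy (low modes after Grimme, 1 M); a plus raises the first reaction's barrier against the second's. No other step moves the gap as far as zero-point energy does; among pairs of this kind (a hydrogen at the changing bonds in one reaction alone; both from one molecule to more than one) drawn as this one is, computed alike, in which one step leads at all, it is that step in 81 of every 100. Zero-point energy shifts the second reaction's barrier by -5.0 and the first reaction's by -3.8 kcal/mol; 1.2 kcal/mol lies between the two steps, and the lower one is the second reaction's.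

C12-H12 joins the aldehyde carbon to its hydrogen and sits at the end of the chain of the second reaction's reactant, next to the double bond to O9. In the calculation, above 2,500 cm-1 the first reaction has nine modes in the reactant and nine at the saddle point, the second seven and six; in both the first count equals the number of bonds to hydrogen atoms; the second reaction has one such mode fewer at its saddle point and one bond to hydrogen that breaks, C12-H12; the first reaction has none fewer and none that breaks. Stretches of bonds to hydrogen stand apart from everything else in the calculation: of the two zero-point steps the modes above 2,500 cm-1 give +0.2 in the first reaction and -3.6 kcal/mol in the second, 3.8 kcal/mol apart, the lower in the second reaction; all other modes together give -4.0 in the first and -1.4 kcal/mol in the second. For the present pair, the aldehyde beside the amidine, the zero-point step is the lower where a hydrogen is among the atoms whose bonds form or break, as in 82 of 100 pairs of this kind; here every pair of the kind is counted, whichever step leads, and only the two zero-point steps are compared. Stretches of bonds to hydrogen make up the modes above 2,500 cm-1; the second reaction's saddle point has one such stretch fewer than the reactant, that of the bond to hydrogen that breaks, and that stretch's zero-point energy comes off the barrier; all other modes together take back 2.6 kcal/mol of the 3.8 kcal/mol that the modes above 2,500 cm-1 put between the two zero-point steps.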